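Let us begin with what the forecaster could see and what it could not. The forecaster saw the structures, the bonds that change, the level and the medium. No number of the calculation reached it. We put the same drawing on the board: `C[C:2](=[O:1])[C:6](c1ccccn1)=[C:8]=[O:4].C[C:7]#[CH:5]>>C[c:2]1[o:1][cH:5][c:7](C)[c:8](=[O:4])[c:6]1-c1ccccn1`. As drawn, from left to right, this step is a [4+2] cycloaddition of an alpha-oxoketene with an alkyne to a 4H-pyran-4-one. Partner A is `C[C:2](=[O:1])[C:6](=[C:8]=[O:4])c1ccccn1`, which bears O1, C2, O4, C6 and C8, and partner B is `[CH:5]#[C:7]C`, which bears C5 and C7.

Let us read the drawing atom by atom. O1 is the carbonyl oxygen on C2, and C2 also bears a methyl group and is bonded to C6. C6 bears the pyridine ring and is double-bonded to C8, the central ketene carbon, which carries O4. In the alkyne, C5 is the terminal carbon with its hydrogen, and C7 carries the methyl group. The new bonds are O1-C5 and C8-C7. The product is a six-membered ring holding one oxygen.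

The forecaster reasoned that the central ketene carbon would be strongly electrophilic, and that the attached carbonyl group would pull further density from it. It reasoned that C8 would be the atom to engage first. The methyl group on C7 was thought to help that carbon push electrons toward C8, which is probably mistaken, since the methyl makes the terminal carbon C5 the more nucleophilic end of the alkyne. In the forecaster's view the oxygen end would be a weak nucleophile toward the bare terminal carbon C5. The forecaster expected C8-C7 to be already advanced at the transition state and O1-C5 to be a contact much longer than its final value. The forecaster judged that bending the linear alkyne carbons and bending the ketene at C8 would cost energy. It reasoned that the reactive ketene and the stabilisation of the new ring would pull the barrier down. The forecaster concluded that these effects would settle at one figure above the complex of the two partners. It expected an early transition state from the large release of energy and the incomplete second bond.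

Now we turn to the calculation and take up the saddle point, which carries a single imaginary frequency of 443i cm-1. At the oxygen end, the optimised structures have O1-C5 measuring 2.18 Å at the transition state and O1-C5 measuring 1.35 Å at the product end of the path. The blind forecast of 2.60 Å for O1-C5 at the transition state came out 0.42 Å too long. At the carbon end, we meet C8-C7 measuring 2.05 Å and C8-C7 measuring 1.47 Å at the product end of the path. The blind forecast of 2.15 Å for C8-C7 at the transition state came out 0.10 Å too long, which counts as a hit.

Next come the bonds themselves. The charges are IAO charges and the bond orders are of Wiberg's kind, in the IAO basis, at B3LYP-D3(BJ)/def2-SVP. How far has each new bond come? The bond order of O1-C5 at the transition state, 0.20, is smaller than that of C8-C7, 0.36. O1-C5 has made 18% of its change in bond order at the transition state, and C8-C7 has made 34% of its change in bond order. The two forming bonds have made 26% of their change in bond order on average. The blind forecast that the transition state would be early holds: this is an early transition state.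

What does the motion at the saddle point look like? Of the stretching of the two forming bonds in the imaginary mode, C8-C7 makes up 75%. Along the path the bonds change in one stage.

The remaining bonds belong on the board as well. In the alkyne we find a bond order of 2.43 for C5-C7 at the transition state. Partner A has a bond order of 1.18 for C2-C6, a bond order of 1.61 for O1-C2 and a bond order of 1.35 for C6-C8. Outside the ring stands a bond order of 1.95 for C8-O4.

Where does the charge go? Partner B has given up 0.17 e of charge at the transition state, and partner A has taken up 0.17 e of charge at the transition state. At the terminal alkyne carbon we compare a charge of -0.25 e on C5 at the reactant end of the path with a charge of -0.07 e on C5 at the transition state.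

Last comes the energy of the step. Barriers are counted from the complex of the two partners; unless something else is named they are given in electronic energy, in the gas phase, at M06-2X/def2-TZVP//B3LYP-D3(BJ)/def2-SVP. For the whole step we write down a reaction energy of -53.2 kcal/mol in electronic energy between the minima at the two ends of the path at M06-2X/def2-TZVP//B3LYP-D3(BJ)/def2-SVP in the gas phase. The climb comes out as a barrier in electronic energy above the complex of the two partners at M06-2X/def2-TZVP//B3LYP-D3(BJ)/def2-SVP in the gas phase that comes to 30.3 kcal/mol. The blind forecast of 21.0 kcal/mol for the barrier in electronic energy above the complex of the two partners at M06-2X/def2-TZVP//B3LYP-D3(BJ)/def2-SVP in the gas phase came out 9.3 kcal/mol too low.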